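Across `O=c1ccn(C[C@@H](O)[C@@H](CO)[OH:3])c(=O)[nH]1.Cn1cc[n+:9]([C:2](C)=O)c1.C[C:5](=O)[O-:6]>>C[C:2](=O)[O:3][C@H](CO)[C@H](O)Cn1ccc(=O)[nH]c1=O.C[C:5](=O)[OH:6].Cn1cc[n:9]c1`, O3-C2 and H3-O6 form, and C2-N9 and O3-H3 break. The step is an acyl transfer from an acyl imidazolium ion to an alcohol, with a carboxylate taking the proton.

What sits on the reacting atoms? O3 is a hydroxyl oxygen of the substrate, on a carbon that bears a hydroxymethyl group and a neighbouring carbon with a further hydroxyl group. H3 is the hydrogen on O3. C2 is the carbonyl carbon of the acetyl group, with a methyl group beside it, and it is bonded to N9, the ring nitrogen of the acetyl methylimidazolium that bears the formal positive charge. O6 bears the formal negative charge of the acetate, and C5 is the carboxylate carbon of that ion.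

For what follows, GFN2-xTB yielded the bond orders, of Wiberg's kind. Where does H3 stand between O3 and O6 at the saddle point? On the side of the substrate, the computation yields O3-H3 of length 1.02 Å at the reactant end of the path and O3-H3 at 1.50 Å at the saddle point. On the side of the acetate, the computed structure has H3-O6 at 1.04 Å in the transition structure and H3-O6 at 0.98 Å at the product end. Around H3 the saddle point carries O3-H3 with a bond order of 0.16 in the transition structure, next to H3-O6 with a bond order of 0.67. Within the acetate it carries C5-O6 with a bond order of 1.24.

How do the two bonds at C2 compare at the transition state? For the bond to O3, the computed structures show O3-C2 measuring 1.94 Å at the saddle point and O3-C2 at 1.34 Å in the path's last minimum. For the bond to N9, they show C2-N9 of length 1.46 Å in the path's first minimum and C2-N9 at 1.51 Å in the transition structure. Around C2 the calculation yields O3-C2 with a bond order of 0.35, beside C2-N9 with a bond order of 0.82.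

How high does the barrier lie, and where does the step finish in energy? Both energies and geometries were produced by OrbMol v2, a neural network potential. The potential aims to copy ωB97M-V/def2-TZVPD. A small network trained on like steps at the potential's target DFT level corrected the electronic energies. Barriers count from the minimum on the reactant side, as gas-phase electronic energy; at the reactant end the molecules lie together as one complex. This step has an activation barrier of 11.3 kcal/mol. It closes with a reaction energy that comes to -21.7 kcal/mol between the two end minima, the products staying together as one complex. The barrier starts from a single conformer and arrangement of the partners, and a lower one may exist. Electronic energies contain no zero-point energy, and a hydrogen moves in this step. Not drawn is a hydrogen bond at the end, from the former H3 to a carbonyl oxygen (one bond from C2). The path ends with the imidazole off the carbon, and a shallow adduct in between cannot be ruled out at the reference level.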